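`Clc1ccc([N:9]=[N+:5]=[N-:6])cc1.O=C[CH:7]=[CH2:3]>>O=C[C@H:7]1[N:6]=[N:5][N:9](c2ccc(Cl)cc2)[CH2:3]1`

`Clc1ccc([N:9]=[N+:5]=[N-:6])cc1.CO[CH:7]=[CH2:3]>>CO[C@H:7]1[N:6]=[N:5][N:9](c2ccc(Cl)cc2)[CH2:3]1`

The two reactions drawn here belong to one class: read from left to right, each is a 1,3-dipolar cycloaddition of an azide to an alkene.

The azide is common to both reactions: a chain of three nitrogens, N9, N5 and N6, with N9 attached to a benzene ring that carries chlorine para to it. The partner in each is a terminal alkene whose double bond joins the methylene carbon C3 to the carbon C7. In the formyl member C7 bears a formyl group, attached through its carbonyl carbon; in the methoxy member C7 bears a methoxy group, attached through its oxygen. That group is the one change between the members, and it sits directly on a reacting atom: C7 is one end of a new bond. In both reactions two bonds form: N9-C3 joins the aryl-bearing nitrogen to the methylene end, and N6-C7 joins the terminal nitrogen to the substituted carbon. No pair of atoms comes apart. C3-C7 drops to a single bond, and N9-N5 drops to a single bond. Each product is a five-membered ring of C7, N6, N5, N9 and C3, with a double bond between N6 and N5, the chlorophenyl group on N9, and the formyl or methoxy group on C7.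

Gaps of 1.0 kcal/mol or less are left uncalled; the barriers are given in electronic energy, in the gas phase; both levels use one set of geometries, optimised at B3LYP-D3(BJ)/def2-SVP; for either member a barrier is the height above the separated molecules. At B3LYP-D3(BJ)/def2-SVP, the formyl member has a barrier of 10.8 kcal/mol and the methoxy member one of 17.3 kcal/mol, a gap of 6.5 kcal/mol with the formyl member as the lower. At B3LYP-D3(BJ)/def2-TZVP one finds a barrier of 14.9 kcal/mol for the formyl member and of 20.4 kcal/mol for the methoxy member; the gap is 5.5 kcal/mol, and the lower barrier is the formyl member's. The change from B3LYP-D3(BJ)/def2-SVP to B3LYP-D3(BJ)/def2-TZVP moves the formyl member's barrier by +4.1 kcal/mol and the methoxy member's by +3.1 kcal/mol; the gap, the methoxy member's barrier less the formyl member's, goes from +6.5 kcal/mol to +5.5 kcal/mol: a move of 1.0 kcal/mol. Over 490 counted pairs, made of 505 reactions of this class, the same change of level moves a barrier by 4.1 kcal/mol in the median and a pair's gap by 0.5 kcal/mol, sizes without sign; eight of ten gaps move by 1.0 kcal/mol or less; among the 278 pairs with a called gap at B3LYP-D3(BJ)/def2-SVP the order is the same at B3LYP-D3(BJ)/def2-TZVP for 234, the other way round for none and too close to call for 44; this pair is among those counted. Where a further pair of the class comes in, the gap at B3LYP-D3(BJ)/def2-TZVP is estimated as the gap at B3LYP-D3(BJ)/def2-SVP, plus or minus 1.0 kcal/mol in eight cases of ten; a barrier by itself moves by 4.1 kcal/mol in the median, at least twice as far as a gap (0.5 kcal/mol); the 1.0 kcal/mol comes from the spread of the gaps' moves and says nothing of the error of either level. Worked on this pair: a move of 1.0 kcal/mol, within the allowance of 1.0 kcal/mol; the formyl member has the lower barrier at B3LYP-D3(BJ)/def2-SVP and at B3LYP-D3(BJ)/def2-TZVP alike: the order holds.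

How often such an estimate holds was counted on some computed cases of the class; for further cases it may hold less often.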